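Exam question: in the step `c12ccccc1[c:7]([CH2:5]c1c(ccc3c(cc(oc31)=O)C)OC(=O)CC)c([nH]2)C.[N:8]1(C(c2ccccc2C1=O)=O)[O:2]>>c12ccccc2[nH]c(C)[c:7]1[CH:5]c1c2oc(cc(c2ccc1OC(CC)=O)C)=O.c1c2C(=O)[N:8](C(=O)c2ccc1)[OH:2]`, which bonds change, what do they look like at the saddle point, and how large is the barrier?

H5-O2 has to form and C5-H5 has to break. Read left to right, the step is a hydrogen atom transfer to the phthalimide N-oxyl radical.

In the substrate, C5 is a methylene carbon carrying H5 and one other hydrogen. It links two ring systems. On one side stands C7 of an indole, whose neighbouring ring carbon bears a methyl group and whose ring nitrogen bears a hydrogen. On the other side stands a carbon of the coumarin ring system, flanked by the carbon with the propanoate ester oxygen and by the ring-fusion carbon with the lactone oxygen. In the product radical, C5 keeps one hydrogen and stays bonded to both ring systems. The receiving atom, O2, is the radical oxygen on N8, and N8 sits between the two carbonyl groups of the phthalimide oxyl. Both C5-C7 and N8-O2 are drawn as single bonds on each side of the arrow.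

How long are the two reacting bonds at the saddle point? The optimised structure has lengths of 1.27 Å for H5-O2 and 1.32 Å for C5-H5 in the transition structure. These stand beside C5-H5 of length 1.09 Å in the path's first minimum and H5-O2 at 0.98 Å in the path's last minimum.

What of the two bonds drawn unchanged? On the substrate side, the geometry shows C5-C7 at 1.50 Å at the reactant end, C5-C7 at 1.44 Å in the transition state and C5-C7 at 1.40 Å at the product end. On the oxyl side, the calculation yields N8-O2 at 1.25 Å at the start of the path, N8-O2 at 1.32 Å at the transition state and N8-O2 at 1.36 Å at the end of the path.

Now the energies: numbers mean gas-phase free energy (1 atm, 298 K, low modes after Grimme), measured from the two partners' complex. Behind both energies and geometries stands OrbMol v2 (a neural network potential). The potential approximates ωB97M-V with def2-TZVPD. A small network taught on like steps at the potential's target DFT level adjusted the electronic energies and left the geometries unchanged.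

How high is the step? The computation yields a 14.8 kcal/mol barrier. And where does the step finish? Computed, it carries a 3.1 kcal/mol reaction energy from one end of the path to the other, where the products lie together as one complex. The start is one located arrangement of the partners, in one conformer, which need not be the lowest. The thermal terms stem from the uncorrected potential.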